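`n1(c(SC)nc(c1-c1cc[n:6][c:3](c1)[NH:2][C:7]([CH2:1]C(F)(F)F)=[O:5])-c1ccc(cc1)F)CCOC`

A trifluoroethyl group on C7 and a pyridine ring on N2, attached through C3, sit at the moving bond of `n1(c(SC)nc(c1-c1cc[n:6][c:3](c1)[NH:2][C:7]([CH2:1]C(F)(F)F)=[O:5])-c1ccc(cc1)F)CCOC`, case A. In `[O:13]=c1n(C)c2c(c([c:9]1[NH:11][C:10](=[O:12])c1ccc3OC(C)(C=Cc3c1)C)[OH:14])cccc2`, case B, C10 holds a dimethylchromene, while N11 holds a quinolinone through C9, and that carbon stands between the ring carbonyl with O13 and the carbon with the hydroxyl group ending in H14.

Alike in both, from the drawings: a carbonyl, a nitrogen with a single hydrogen, and a ring on that nitrogen. The step, each time, is a turn around the carbon-nitrogen bond of an N-aryl amide. What differs there: C7 holds a methylene carbon, C10 holds a ring carbon, and only case B has oxygen groups on both sides of the ring carbon attached to nitrogen. The origin of both energies and geometries is a neural network potential, OrbMol v2.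

My notes start with case A. The zero is the starting form, in gas-phase electronic energy. The path climbs over a barrier of 15.7 kcal/mol for case A. One starting conformer of each molecule was followed. The step of case A ends 4.3 kcal/mol above its start. That leaves a barrier of 11.4 kcal/mol for the way back of case A. OrbMol v2 aims to copy ωB97M-V with def2-TZVPD. Now the atoms. C3 and H2 of case A trade places: C3 is on the side of O5 in the starting form, H2 in the final form. At the top of the barrier C3 and H2 of case A straddle the carbonyl plane and lean toward O5. C7-N2 of case A reads 1.44 Å at the top of the barrier, against 1.37 Å in the starting form and 1.37 Å in the final form. Keep an eye on the nitrogen too. The angle sum at N2 of case A moves from 360° through about 340° at the top of the barrier to 359°. The group joined through C3-N2 of case A turns as well. The twist about C3-N2 (zero when flat) of case A is about 10° in the starting form, about 30° at the top of the barrier and about 40° in the final form. C7-C1 of case A turns as well on the way. In the starting form C7-C1 of case A is 1.52 Å, at the top of the barrier 1.51 Å, in the final form 1.52 Å.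

Case B goes through the same steps, with a climb of 21.1 kcal/mol to the saddle point for case B on its path. The step of case B ends 11.8 kcal/mol above its start. In the starting form C9 of case B stands on the side of O12, and in the final form H11 does. At the top of the barrier C10-N11 of case B comes to 1.43 Å; it is 1.34 Å in the starting form and 1.39 Å in the final form. Where do H11 and H14 go? The distance H11···O13 of case B reads 3.4 Å at the top of the barrier, against 2.0 Å in the starting form and 2.9 Å in the final form. The distance H14···O12 of case B is 1.6 Å in the starting form, 1.7 Å at the top of the barrier and 3.4 Å in the final form. The group joined through C9-N11 of case B turns as well.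

Side by side, the energies give the headline. Case A passes over a barrier 5.4 kcal/mol lower than that of case B. Careful with that gap. These molecules differ in more than the groups next to the axis. Out beyond the amide, the pyridine of case A hangs on an imidazole ring bearing a fluorophenyl group, and case B has its fused ring systems on both sides. Each molecule has one located transition state here, and more may exist.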